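Let us put both molecules on the board and read what sits on the reacting atoms. On the left we draw `COc1ccc([C:1]#[N+:2][O-:3])cc1`. C1 carries the para-methoxyphenyl ring and is triple-bonded to N2, N2 has a positive formal charge, and O3 next to it has a negative one. On the right we draw `O=C[C:7](Cl)=[CH2:5]`. C7 carries a chlorine and a formyl group and is double-bonded to C5, a bare methylene end.

So what has to happen? Each path forms two new bonds, one from C1 and one from O3, and a ring of five atoms closes. On both paths the bond between C1 and N2 drops from triple to double, and the double bond between C5 and C7 drops to a single bond. The fork is only a matter of which carbon of that double bond takes which end. One path is called substituted carbon at carbon, where C1-C7 forms and O3-C5 forms: `COc1ccc([C:1]#[N+:2][O-:3])cc1.O=C[C:7](Cl)=[CH2:5]>>COc1ccc([C:1]2=[N:2][O:3][CH2:5][C@:7]2(Cl)C=O)cc1`. The other is called substituted carbon at oxygen, where C1-C5 forms and O3-C7 forms: `COc1ccc([C:1]#[N+:2][O-:3])cc1.O=C[C:7](Cl)=[CH2:5]>>COc1ccc([C:1]2=[N:2][O:3][C@@:7](Cl)(C=O)[CH2:5]2)cc1`.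

What can we say from the drawings alone? The forecaster reasoned that the formyl group would concentrate the accepting orbital of the double bond on C5. It reasoned that the nitrile oxide would donate mainly through its oxygen, and that this pairing would lean toward O3 joining C5. The forecaster argued that joining C1 to C7 would gather the aryl ring, the chlorine and the formyl group around one forming bond. It reasoned that O3 would sit at C7 with less trouble, and that C1 would then bond to the bare methylene. The forecaster judged that this second consideration would outweigh the electronic one. The forecaster expected that substituted carbon at oxygen would have the lower barrier.

What follows is electronic energy at ωB97M-V/def2-TZVP on geometries from B3LYP-D3(BJ)/def2-SVP in the gas phase, with each barrier counted from the separated molecules, wherever nothing else is named. On the two barriers, the blind forecast that the substituted carbon at oxygen path would have the lower barrier does not hold: the barrier in electronic energy above the separated molecules at ωB97M-V/def2-TZVP//B3LYP-D3(BJ)/def2-SVP in the gas phase on the substituted carbon at oxygen path, 10.3 kcal/mol, and that on the substituted carbon at carbon path, 10.2 kcal/mol, are about the same.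

Now let us walk each path up to its saddle point and look at the geometry. Charges are IAO charges and bond orders are Wiberg bond orders in the IAO basis, at B3LYP-D3(BJ)/def2-SVP. Both transition states hold the reacting atoms in a ring of five atoms, and both are s-cis at the carbonyl group on C7. For the path that joins C1 to C7, the optimised structure has C1-C7 at 2.27 Å and O3-C5 at 2.02 Å at the transition state of the substituted carbon at carbon path. Turning to the path that joins C1 to C5, the saddle point shows C1-C5 at 2.12 Å and O3-C7 at 2.46 Å at the transition state of the substituted carbon at oxygen path. On that second path, at the transition state of the substituted carbon at oxygen path, O3-C7 is less advanced than C1-C5. As for the position along the path, the transition state is early in both paths.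

Let us set the two saddle points side by side on the energy axis. The barrier in electronic energy above the separated molecules at ωB97M-V/def2-TZVP//B3LYP-D3(BJ)/def2-SVP in the gas phase of the substituted carbon at carbon path and that of the substituted carbon at oxygen path lie 0.1 kcal/mol apart, which counts as about the same. The substituted carbon at carbon path and the substituted carbon at oxygen path lie too close to name a winner.

How does the charge lie at these two structures? Starting from the oxygen end, the charge on O3 at the transition state of the substituted carbon at oxygen path, -0.29 e, and that at the transition state of the substituted carbon at carbon path, -0.29 e, are about the same. At the carbon end of the dipole, the two saddle points carry 0.07 e on C1 at the transition state of the substituted carbon at carbon path and 0.05 e on C1 at the transition state of the substituted carbon at oxygen path. Next we look at the two carbons of the old double bond. The calculation places -0.19 e on C5 at the transition state of the substituted carbon at carbon path and -0.11 e on C7. Over on the other path we read -0.28 e on C5 at the transition state of the substituted carbon at oxygen path and -0.04 e on C7.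

Two more comparisons belong on the board before we put the pen down. For the two ring products, the reaction energy in electronic energy between the separate, relaxed molecules of the two sides at ωB97M-V/def2-TZVP//B3LYP-D3(BJ)/def2-SVP in the gas phase on the substituted carbon at oxygen path, -51.0 kcal/mol, is lower than that on the substituted carbon at carbon path, -44.4 kcal/mol. Back at the saddle points, with the energies taken on the geometry method itself, the barrier in electronic energy above the separated molecules at B3LYP-D3(BJ)/def2-SVP in the gas phase on the substituted carbon at oxygen path, 4.6 kcal/mol, is lower than that on the substituted carbon at carbon path, 6.5 kcal/mol.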